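`[H]/N=[CH:7]/[C:9](=C)/[N:3]=[CH:5]\[NH2:6]`

A: Start with the bonds. C7-H6 forms, while N6-H6 breaks and C9-C7 breaks. That is all the drawn structures demand for splitting `[H]/N=[CH:7]/[C:9](=C)/[N:3]=[CH:5]\[NH2:6]` into `[H]/[N:6]=[CH:5]/[N:3]=[C:9]=C` and `N=[CH2:7]`.

B: Then H6 travels from the amino nitrogen N6 to the imine carbon C7, and C7 leaves C9 with its own nitrogen attached. What happens along the chain in between?

A: Read it off the drawing. N6-C5 rises to a double bond, C5-N3 drops to a single bond, and C9-N3 rises to a double bond. C9 keeps its methylene group, so it ends up doubly bonded on both sides.

B: Count the reacting atoms for me.

A: H6, N6, C5, N3, C9, C7. At the saddle point they form a ring of six atoms.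

B: One molecule gives two fragments, and a cumulated carbon appears in one of them. How high is the barrier, and what does the separation cost?

A: The convention comes before any energy: what follows is electronic energy at B3LYP-D3(BJ)/def2-SVP in the gas phase wherever nothing else is named, with each barrier counted from the minimum at the reactant end of the path. The saddle point and the minima on both sides were optimised there, and the climb comes out as a 69.8 kcal/mol barrier in electronic energy above the minimum at the reactant end of the path at B3LYP-D3(BJ)/def2-SVP in the gas phase.

B: And the far end of the path?

A: For the products the calculation finds a reaction energy of 36.1 kcal/mol in electronic energy between the minima at the two ends of the path at B3LYP-D3(BJ)/def2-SVP in the gas phase.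

B: Keep those geometries and take the dispersion term away. What remains?

A: The single points then yield a 70.6 kcal/mol barrier in electronic energy above the minimum at the reactant end of the path at B3LYP/def2-SVP//B3LYP-D3(BJ)/def2-SVP in the gas phase. As for the correction itself, at B3LYP-D3(BJ)/def2-SVP, in electronic energy, the D3(BJ) dispersion term moves the barrier, counted from the minimum at the reactant end of the path, by 0.8 kcal/mol, which counts as about the same.

B: The reaction energy there?

A: Computed the same way, it is a reaction energy of 34.1 kcal/mol in electronic energy between the minima at the two ends of the path at B3LYP/def2-SVP//B3LYP-D3(BJ)/def2-SVP in the gas phase.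

B: Now the remaining level, again as single points on the same optimised structures.

A: There the step has a 73.7 kcal/mol barrier in electronic energy above the minimum at the reactant end of the path at M06-2X/def2-TZVP//B3LYP-D3(BJ)/def2-SVP in the gas phase. Its two ends are separated by a reaction energy of 36.5 kcal/mol in electronic energy between the minima at the two ends of the path at M06-2X/def2-TZVP//B3LYP-D3(BJ)/def2-SVP in the gas phase.

B: And how does that barrier stand against the one at the geometry's own level?

A: Set beside it, in electronic energy in the gas phase, the change from B3LYP-D3(BJ)/def2-SVP to M06-2X/def2-TZVP//B3LYP-D3(BJ)/def2-SVP raises the barrier, counted from the minimum at the reactant end of the path, by 3.9 kcal/mol.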